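`C/[CH:6]=[N+:2](/C)[O-:4].C/[CH:7]=[CH:5]/C>>C[C@H:6]1[N:2](C)[O:4][C@H:5](C)[C@H:7]1C`

`C/[CH:6]=[N+:2](/C)[O-:4].C/[CH:7]=[CH:5]/CO>>C[C@H:6]1[N:2](C)[O:4][C@H:5](CO)[C@H:7]1C`

Taken from left to right as drawn, each of the two reactions is a 1,3-dipolar cycloaddition of a nitrone to an alkene.

One group is all that separates the two drawings: C5 bears a methyl group in the methyl member and a hydroxymethyl group in the hydroxymethyl member. On the left of each reaction stand two molecules. One is the same nitrone both times, with a C6-N2 double bond, a positive charge on N2, a negative charge on O4, and a methyl group on C6 and on N2. The other is an alkene with a C7-C5 double bond and a methyl group on C7. On the right stands one molecule, a five-membered ring running N2, O4, C5, C7, C6 and back to N2. Two bonds form, C6-C7 and O4-C5, and these close the ring. C6-N2 drops to a single bond, and C7-C5 does too. The formal charges on N2 and O4 are gone from the right-hand side. Nothing is lost from either molecule: every atom on the left appears in the ring product. The changed group sits directly on C5 on both sides: on the left on an alkene carbon, on the right on a ring carbon bonded to O4 and C7. In the hydroxymethyl member, the hydroxyl oxygen stands one carbon away from C5.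

Either member's reaction energy is a difference between the separate, relaxed molecules of the two sides: right-hand side less left-hand side; the structures of reactants and products were optimised once, at B3LYP-D3(BJ)/def2-SVP, and both levels use them; what is compared throughout is the electronic reaction energy in the gas phase; lower means further towards the negative; at 1.0 kcal/mol or less apart, two reaction energies are too close to call. For the reaction energy at B3LYP-D3(BJ)/def2-SVP the calculation returns -28.8 kcal/mol for the methyl member and -30.3 kcal/mol for the hydroxymethyl member; the hydroxymethyl member's reaction energy is the lower of the two, by 1.5 kcal/mol. At B3LYP-D3(BJ)/def2-TZVP the reaction energy of the methyl member is -21.7 kcal/mol and that of the hydroxymethyl member -23.1 kcal/mol; the two differ by 1.4 kcal/mol, with the hydroxymethyl member the lower. The difference, the hydroxymethyl member's reaction energy less the methyl member's, is itself a reaction energy: that of a formal exchange, the hydroxymethyl member's reaction run forwards and the methyl member's run backwards. From B3LYP-D3(BJ)/def2-SVP to B3LYP-D3(BJ)/def2-TZVP, +7.1 kcal/mol is the shift of the methyl member's reaction energy and +7.2 kcal/mol that of the hydroxymethyl member's; that takes the difference from -1.5 kcal/mol to -1.4 kcal/mol: a change of 0.1 kcal/mol. The count for this class covers 542 pairs built from 654 reactions: a pair's difference changes by a median of 0.6 kcal/mol, against 7.4 kcal/mol for a reaction energy alone, both as sizes; in eight pairs out of ten the change is 1.2 kcal/mol or less; for the 389 pairs that can be ranked at B3LYP-D3(BJ)/def2-SVP, the ranking at B3LYP-D3(BJ)/def2-TZVP is the same in 358, reversed in none and too close to call in 31; this pair was itself counted for the class. In the case of one more pair from this class, the difference at B3LYP-D3(BJ)/def2-SVP is kept as the estimate at B3LYP-D3(BJ)/def2-TZVP, with 1.2 kcal/mol either way covering eight cases out of ten; in 358 of the 389 ranked pairs the lower member stays the same; for a single reaction energy the median shift is 7.4 kcal/mol: at least twice a difference's 0.6 kcal/mol; the counts compare one setting with the other and give no verdict on either level. This pair's own difference changes by 0.1 kcal/mol between the two settings, within the rule's 1.2 kcal/mol; the ranking is the same both times: the hydroxymethyl member lies lower at B3LYP-D3(BJ)/def2-SVP and at B3LYP-D3(BJ)/def2-TZVP.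

How often such an estimate holds was counted on some computed cases of the class; for further cases it may hold less often.

For steps of this kind the more reliable ωB97M-V/def2-TZVP puts the reaction energy about 12 kcal/mol lower than B3LYP-D3(BJ)/def2-TZVP does.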